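What can anyone know before a calculation, and what must wait for one? The structures can be read at once, so they come at the start. The step as drawn is `CC[C:1](/[CH:4]=[N:7]/c1ccccc1F)=[N+:5]=[N-:3]>>CC[c:1]1[cH:4][n:7](-c2ccccc2F)[n:3][n:5]1`. As drawn, from left to right, this step is a ring closure of an alpha-diazoimine to a 1,2,3-triazole. On the left, C1 carries the ethyl group and is bonded to N5, with N3 at the end of the diazo unit. N5 bears the formal plus charge and N3 the formal minus charge. C4 links C1 to the imine nitrogen N7, and N7 bears a phenyl ring with a fluorine atom next to its point of attachment. On the right, C1, C4, N7, N3 and N5 make up a five-membered ring, and N7 still carries the same aryl group. As drawn, one bond forms, N7-N3, and no bond breaks.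

The forecaster reasoned from these structures with no calculated number in view. The forecaster expected a strongly exothermic step because an aromatic ring would form from a diazo compound. It reasoned that the transition state should come early for that reason. The new bond should still be long, and the chain should still be largely open. The forecaster thought the barrier should come mainly from torsional reorganization and from bending the diazo group. It judged that no difficult bond reorganization should be involved.

None of that can be tested until the terms of the comparison are fixed. Unless something else is named, barriers are counted from the minimum at the reactant end of the path and given in electronic energy, in the gas phase, at B3LYP-D3(BJ)/def2-TZVP//B3LYP-D3(BJ)/def2-SVP.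

Does one saddle point connect the two ends? The optimised structure has a single imaginary frequency of 158i cm-1. Along the path the bonds change in one stage.

What is the energy balance of the whole step? The calculation arrives at a -17.2 kcal/mol reaction energy at B3LYP-D3(BJ)/def2-TZVP//B3LYP-D3(BJ)/def2-SVP in the gas phase, in electronic energy, between the minima at the two ends of the path.

How high is the pass between the two ends? The answer from the calculation is a 7.6 kcal/mol barrier at B3LYP-D3(BJ)/def2-TZVP//B3LYP-D3(BJ)/def2-SVP in the gas phase, in electronic energy, above the minimum at the reactant end of the path. The blind forecast of 12.0 kcal/mol for the barrier in electronic energy above the minimum at the reactant end of the path at B3LYP-D3(BJ)/def2-TZVP//B3LYP-D3(BJ)/def2-SVP in the gas phase lies 4.4 kcal/mol over the calculated value.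

Where do the two reacting nitrogens stand at that pass? The path ends with an N7-N3 distance of 1.36 Å at the product end of the path. The saddle point has an N7-N3 distance of 2.30 Å at the transition state. The forecast of 2.05 Å for N7-N3 is 0.25 Å shorter than the calculated value.

A distance is one measure, and a careful reader will want a second one beside it. Bond orders are Wiberg bond orders in the IAO basis and charges are IAO charges, at B3LYP-D3(BJ)/def2-SVP.

What charge do the two nitrogens carry? For the imine nitrogen the calculation sets -0.31 e on N7 at the reactant end of the path beside -0.27 e on N7 at the transition state. For the diazo terminus the pair is -0.08 e on N3 at the reactant end of the path and -0.05 e on N3 at the transition state.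

What do the bonds themselves look like at the saddle point? The new bond appears as N7-N3 with a bond order of 0.29. N7-N3 has made 20% of its change in bond order. Around it the structure has C4-C1 with a bond order of 1.23, N7-C4 with a bond order of 1.61 and N5-N3 with a bond order of 2.23.

On the position of the saddle point along the path: the blind forecast that the transition state would be early holds: this is an early transition state. This step's reaction energy is better taken from ωB97M-V/def2-TZVP, which on the same geometries gives -24.9 kcal/mol.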